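The forecaster thought first of a dipolar cycloaddition in which a sigma bond would have to play the part that a pi bond plays elsewhere. The drawn structures show the task. Partner A is `[CH-:3]=[N+:5]=[CH2:9]`, which bears C3, N5 and C9, and partner B is `N[CH:4]1[CH2:7]O1`, which bears C4 and C7. Partner B is a three-membered ring of C4, C7 and an oxygen atom, with an amino group on C4. Partner A is a chain of three heavy atoms, with a formal negative charge on C3 and a formal positive charge on N5. In the product `N[CH:4]1[CH:3]=[N:5][CH2:9][CH2:7]O1` the ring has six members: C4-C3 forms, C7-C9 forms, and C4-C7 breaks.

The forecaster reasoned that cleaving the carbon-carbon bond of the oxirane would cost a great deal of energy. It reasoned further that the ring oxygen and the amino group on C4 should stabilise positive charge developing there as the ring bond stretches, and that this should bring the barrier down again. The barrier was therefore expected to lie above those of ordinary dipolar cycloadditions to alkenes, yet within a range that the amino group would have moderated. On the geometry, the forecaster pictured a ring bond stretched beyond a normal single bond but still short of complete cleavage. The bond from C7 to C9 was expected to be forming at a long distance. The forecaster judged that bond breaking and bond making would both have come some way while the ring would still be open, and it concluded that the saddle point should sit midway along the path.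

The geometry comes first. In the optimised complex the oxirane has a C4-C7 distance of 1.46 Å at the reactant end of the path, and at the saddle point it shows a C4-C7 distance of 1.78 Å at the transition state. For this ring bond, the forecast of 2.05 Å for C4-C7 is 0.27 Å longer than the calculated value. The two new contacts are next: the saddle point has a C4-C3 distance of 2.24 Å and a C7-C9 distance of 2.26 Å. The forecast of 2.30 Å for C7-C9 is 0.04 Å longer than the calculated value and counts as a hit. The structure is a true saddle point with a single imaginary frequency of 743i cm-1, and within that mode C4-C7 makes up 53% of the stretching of the three forming and breaking bonds in the imaginary mode.

How high does this structure lie? One convention applies to the energies: what follows is electronic energy at ωB97M-V/def2-TZVP on geometries from B3LYP-D3(BJ)/def2-SVP in the gas phase wherever nothing else is named, with each barrier counted from the complex of the two partners. A decomposition taken from the separated molecules says where the cost arises: the 24.0 kcal/mol of electronic energy to distort partner A, the 39.0 kcal/mol of electronic energy to distort partner B and the electronic interaction energy of -13.7 kcal/mol between them add up to the barrier of 49.3 kcal/mol in electronic energy above the separated molecules at B3LYP-D3(BJ)/def2-SVP in the gas phase. Between the two fragments, the electronic distortion energy of partner B at B3LYP-D3(BJ)/def2-SVP in the gas phase, 39.0 kcal/mol, is larger than that of partner A, 24.0 kcal/mol. Counted from the complex, the climb comes out as a 56.7 kcal/mol barrier in electronic energy above the complex of the two partners at ωB97M-V/def2-TZVP//B3LYP-D3(BJ)/def2-SVP in the gas phase. On that quantity, the blind forecast of 33.0 kcal/mol for the barrier in electronic energy above the complex of the two partners at ωB97M-V/def2-TZVP//B3LYP-D3(BJ)/def2-SVP in the gas phase lies 23.7 kcal/mol under the calculated value. Beyond the saddle point the calculation finds a reaction energy of -74.3 kcal/mol in electronic energy between the minima at the two ends of the path at ωB97M-V/def2-TZVP//B3LYP-D3(BJ)/def2-SVP in the gas phase.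

There remains the question of how far the bonds have come at the saddle point. For what follows, charges are IAO charges and bond orders are Wiberg bond orders in the IAO basis, at B3LYP-D3(BJ)/def2-SVP. The ring bond retains a C4-C7 bond order of 0.61 at the transition state, and for the two new bonds the bond order of C4-C3 at the transition state, 0.32, and that of C7-C9, 0.36, are about the same. Expressed as progress, on average the three forming and breaking bonds stand at 36% of their change in bond order at the transition state. As to the course of the path, the path runs in one stage, and along the path C7-C9 and C4-C3 change together. Concerning the place of the saddle point on that path, the blind forecast that the transition state would be central does not hold: the transition state is early.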